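Start with the groups on the nickel: `[Ni:3]([Cl:5])([CH2:6][CH2:4]c1cccc2[nH]c(c(c21)C1=Nc2c(C1=O)cccc2)O)<-[C:1]1N(C)C(C)=C(C)N1C>>[NiH:3]<-1(<-[CH:4](c2cccc3c2c(C2=Nc4c(cccc4)C2=O)c([nH]3)O)=[CH2:6]1)(<-[C:1]1N(C(C)=C(C)N1C)C)[Cl:5]`

In the starting complex Ni3 bears a tetramethyl imidazolylidene carbene and chloride. Its third neighbour is C6, a methylene carbon bonded to C4, and C4 carries an indole with a hydroxy group and a ketone-bearing fused ring system. At the start H4 and C4 are held by Ni3 in an agostic contact, which the drawing does not show. The step is the loss of a beta hydrogen from a nickel alkyl to the metal. As drawn, Ni3-H4 forms, and C4-H4 breaks; C4 joins Ni3 as part of the bound alkene. OrbMol v2 (a neural network potential) yielded both geometries and energies. At the start C6 stands across Ni3 from C1, at the end the former H4 from Cl5; rearranged forms were not examined.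

The forecaster saw the structures, the type of step, the method and a remark on the start, and no number. The forecaster read the start as an electron-poor, near-square metal alkyl, with the carbene donor C1 opposite C6 and chloride opposite the contact from C4-H4. It reasoned that this contact had already paid most of the geometric cost, leaving the step only to slide H4 onto Ni3 while C4 and C6 developed a double bond. It judged the end a favourable place for a strong hydride ligand, opposite the weak donor chloride, where it avoided competing with the carbene. It expected the benzylic position of C4 to help the cleavage, as the aryl group stabilised developing alkene character, though its bulk might slightly hinder a tight side-on hold. It expected a small barrier, as the agostic contact had to be surrendered but nickel bonds readily to hydrogen. It reasoned that the end lay slightly uphill, with conjugation and the good hydride position limiting the penalty of trading strong bonds from carbon to hydrogen and metal for a hydride and a side-on alkene. It judged the saddle fairly late, with Ni3-H4 already near a true hydride distance.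

Now for the calculation. The complex was treated as a singlet throughout. Follow H4 first. In the starting form Ni3-H4 is 1.63 Å, at the top of the barrier 1.45 Å, in the final form 1.44 Å. C4-H4 is 1.20 Å in the starting form, and in the starting form Ni3-C4 reads 2.11 Å. Now watch the carbon pair. In the starting form Ni3-C6 is 1.88 Å, at the top of the barrier 2.00 Å, and C6-C4 runs from 1.48 Å through 1.40 Å at the top of the barrier to 1.36 Å. Then take the other ligands. In the starting form Ni3-C1 is 1.96 Å, at the top of the barrier 1.89 Å, in the final form 1.87 Å. Ni3-Cl5 passes from 2.18 Å in the starting form to 2.24 Å at the top of the barrier and to 2.27 Å in the final form. The angle C6-Ni3-Cl5 runs from 98° in the starting form to 94° at the top of the barrier and to 92° in the final form. The saddle-point length of C4-H4 is left out, as the method fixes it less well.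

Your answer comes in energies. OrbMol v2 was fitted to ωB97M-V/def2-TZVPD; a small network trained at that level on like steps corrected the electronic energies. Electronic energies include no zero-point energy, and a hydrogen moves in this step. Counting starts at the starting minimum, in gas-phase electronic energy. Here is the answer: the step takes a climb of 6.6 kcal/mol to the saddle point. A single initial conformer lies behind the barrier. Counted from the start, the final form is 3.5 kcal/mol higher.

Now hold the forecast against these figures. On the barrier the forecaster said 5.0 kcal/mol, which is 1.6 kcal/mol too low. On the end minus the start the forecaster offered 3.0 kcal/mol, which is 0.5 kcal/mol too low. The guess of 1.49 Å for Ni3-H4 at the transition state was 0.04 Å too long.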